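Which groups sit on the reacting atoms, and what stands on each side? The step as drawn is `[CH2:4]=[O+:7][O-:1].CS[C:6](C)=[CH2:3]>>CS[C@:6]1(C)[O:1][O:7][CH2:4][CH2:3]1`.

The step drawn here, read from left to right, is a 1,3-dipolar cycloaddition of a carbonyl oxide to an alkene.

What does each molecule bring? The carbonyl oxide is a chain of three atoms: the methylene carbon C4, double-bonded to O7, which bears the positive formal charge, and O1 at the other end, which bears the negative one. The alkene has a methylene end, C3, double-bonded to C6. C6 carries a methyl group and a methylthio group, with the sulfur bonded directly to it.

What is new on the product side? Two bonds form: C4-C3 joins the two methylene carbons, and O1-C6 joins the terminal oxygen to the substituted alkene carbon.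

What is gone? C4-O7 drops to a single bond, and C3-C6 drops to a single bond. Neither formal charge remains.

What stands on the product side? One molecule stands there, a five-membered ring of C6, O1, O7, C4 and C3. C6 is a stereocentre, with its configuration given in the drawing.

The geometries, the harmonic frequencies and the energies all come from one level, B3LYP-D3(BJ)/def2-SVP in the gas phase; a reaction energy here is the product side's energy less the reactant side's, taken between the separate, relaxed molecules of the two sides; in this class two molecules become one. The electronic reaction energy of this step, -70.0 kcal/mol, becomes -65.0 kcal/mol with zero-point energy: the correction amounts to +5.0 kcal/mol. The correction is a change in zero-point energy, the energy that every vibration keeps even at absolute zero: one molecule made from two has more vibrations than the two had together. Taking every class together, over 22,029 computed steps in which two molecules become one, none larger than 28 non-hydrogen atoms, the corrections centre on a median of +4.5 kcal/mol, with four in five between +3.4 kcal/mol and +5.6 kcal/mol; where no class is known, add 4.5 kcal/mol to the electronic reaction energy and keep a margin of 1.1 kcal/mol. That count is mostly of cycloadditions, though, and a whole class of any kind can lie outside its margin. Within the class, over 241 counted steps, the correction has its median at +5.1 kcal/mol; +4.5 kcal/mol to +5.5 kcal/mol holds four of five; the step told here stands inside that range. The class's rule gives a further step's reaction energy with zero-point energy as its electronic reaction energy plus 5.1 kcal/mol, give or take 0.6 kcal/mol, that range's farthest reach from its median; such a margin covers the correction alone and says nothing of how accurate either reaction energy is. This step by the coarser rule: -65.5 kcal/mol, against -65.0 kcal/mol from the calculation, a gap of 0.5 kcal/mol, inside that rule's margin of 1.1 kcal/mol. By the class's median, -70.0 kcal/mol plus 5.1 kcal/mol, the estimate for this step is -64.9 kcal/mol: a gap of 0.1 kcal/mol to the computed -65.0 kcal/mol, inside the class's margin of 0.6 kcal/mol; the nearer estimate is the class's.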